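`C[Si](C)(C)O[CH2:2][C:8][Cl:5]`

Study notes on one carbene step, for later. A trimethylsilyloxy group sits on C2, and a chlorine, Cl5, sits on the neighbouring carbon C8. The step to read is `C[Si](C)(C)O[CH2:2][C:8][Cl:5]>>C[Si](C)(C)O/[CH:2]=[CH:8]/[Cl:5]`. The step drawn here, read from left to right, is a 1,2-shift of hydrogen in a singlet carbene. On the left stands the chlorocarbene `C[Si](C)(C)O[CH2:2][C:8][Cl:5]`, with C8 as the carbene carbon. C2 is a methylene carbon here, carrying H2 and one unnamed hydrogen, while C8 carries no hydrogen at all. On the right stands `C[Si](C)(C)O/[CH:2]=[CH:8]/[Cl:5]`, a chlorovinyl silyl ether, drawn with the oxygen and the chlorine on opposite sides of its carbon-carbon double bond. Each of the two carbons carries one hydrogen in this product. H2-C8 is the new bond on the product side, and H2-C2 is the bond that is gone. C2-C8, a single bond in the carbene, rises to a double bond in the product. Each reaction energy is the difference between the reactant and the product, each at its lowest located minimum: what the product side has, less what the reactant side has; a single level serves throughout, B3LYP-D3(BJ)/def2-SVP in the gas phase, for geometries and harmonic frequencies too; the class is one in which one molecule becomes another. This step's reaction energy: -62.9 kcal/mol in electronic energy, -61.2 kcal/mol with zero-point energy; the correction is +1.7 kcal/mol. Zero-point energy is what vibrations hold even at absolute zero; no molecule is gained or lost here, so the correction reflects stiffer or softer vibrations, not more or fewer of them. Over 14,077 computed steps of every class in which one molecule becomes another (up to 26 non-hydrogen atoms), the corrections have their median at 0.0 kcal/mol; -0.9 kcal/mol to +1.8 kcal/mol holds four in five; for any such step of a class not counted here the electronic reaction energy stands as the estimate; margin 1.8 kcal/mol. In this one class 117 steps are counted: median correction +1.6 kcal/mol, four fifths of them between +0.8 kcal/mol and +2.0 kcal/mol; this step lies inside that range. The class's rule gives a further step's reaction energy with zero-point energy as its electronic reaction energy plus 1.6 kcal/mol, give or take 0.8 kcal/mol, that range's farthest reach from its median; such a margin covers the correction alone and says nothing of how accurate either reaction energy is. Here the rule by the count of molecules leaves -62.9 kcal/mol as it stands, and the calculation gives -61.2 kcal/mol: a gap of 1.7 kcal/mol, inside that rule's margin of 1.8 kcal/mol. The class's rule, worked likewise: -62.9 kcal/mol plus 1.6 kcal/mol gives -61.3 kcal/mol, 0.1 kcal/mol from the computed -61.2 kcal/mol, inside the class's margin of 0.8 kcal/mol; the nearer estimate is the class's.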